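`C[C:2]1(C)[NH:6]O[C:3](=O)[C@@H:9]1N`

Let us put the bonds on the board. One bond is made: N6-C3 forms. Two are given up: C9-C3 breaks, and C2-N6 breaks. The fourth edge of the square, C2-C9, is drawn single in the reactant and double in the product.

The reactant is `C[C:2]1(C)[NH:6]O[C:3](=O)[C@@H:9]1N`. It is a five-membered ring: going round from C2 we meet N6, then the ring oxygen, then the carbonyl carbon C3, then C9, and back to C2. C2 carries two methyl groups, C9 carries an amino group and a hydrogen, and N6 carries a hydrogen.

The products are `C[C:2](C)=[CH:9]N` and `O=[C:3]1O[NH:6]1`. In the open-chain fragment C2 and C9 stay joined and keep their methyl and amino groups. In the other fragment C3, the ring oxygen and N6 make a three-membered ring, with the carbonyl oxygen still on C3. The oxygen bridge between N6 and C3 is there on both sides of the arrow, so the new bond closes that small ring across it.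

The reacting atoms C2, N6, C3 and C9 form a ring of four atoms at the transition state.

What do we want to know? Do the three bonds change in one stage or in several? In which order do they go? Where on the path does the transition state lie, and how high is it?

We need two conventions on the board. For the energies, unless something else is named, an energy here is an electronic energy at B3LYP-D3(BJ)/def2-SVP in the gas phase, and a barrier is counted from the minimum at the reactant end of the path. For the bonds, bond orders are Wiberg bond orders in the IAO basis.

We start at the reactant end and look at the distance across the ring between N6 and C3, and at the two bonds that are to be given up. The computed path shows that at 1% of the stretch of the path in which the bonds change the electronic energy at B3LYP-D3(BJ)/def2-SVP in the gas phase is 29.2 kcal/mol above the minimum at the reactant end of the path, with N6-C3 at 1.88 Å (bond order 0.17), C9-C3 at 1.54 Å (0.91), C2-N6 at 1.48 Å (0.95).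

Now the question of sequence, pair by pair. For the bond made and the carbon-carbon bond given up, along the path N6-C3 changes before C9-C3. For the two bonds at nitrogen, along the path C2-N6 lags behind N6-C3. For the two bonds given up, along the path C9-C3 lags behind C2-N6. As for the number of stages, the path runs in one stage.

Next, the top of the profile. Where does it stand among these bond changes? In the calculation the transition state comes at 63% of the stretch of the path in which the bonds change. There we look again at all three distances: at 63% of the stretch of the path in which the bonds change the electronic energy at B3LYP-D3(BJ)/def2-SVP in the gas phase is 76.2 kcal/mol above the minimum at the reactant end of the path, with N6-C3 at 1.48 Å (bond order 0.79), C9-C3 at 1.69 Å (0.67), C2-N6 at 2.25 Å (0.23).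

That height is the path's own barrier, so we write it down as a 76.2 kcal/mol barrier in electronic energy above the minimum at the reactant end of the path at B3LYP-D3(BJ)/def2-SVP in the gas phase. A single-point energy on the same geometries gives an 80.2 kcal/mol barrier in electronic energy above the minimum at the reactant end of the path at ωB97M-V/def2-TZVP//B3LYP-D3(BJ)/def2-SVP in the gas phase.

What is left is the product end. There we ask how close N6 and C3 now stand in the three-membered ring, and how wide the gaps between the two fragments are. The optimised path has its answer: at 99% of the stretch of the path in which the bonds change the electronic energy at B3LYP-D3(BJ)/def2-SVP in the gas phase is 55.8 kcal/mol above the minimum at the reactant end of the path, with N6-C3 at 1.41 Å (bond order 0.93), C9-C3 at 2.30 Å (0.11), C2-N6 at 2.61 Å (0.01).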